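I start with what is drawn: `O=C1CC[N+:3](=[CH2:2])[N-:7]1.CCC[C:1]#[C:9]C>>CCC[C:1]1=[C:9](C)[CH2:2][N:3]2CCC(=O)[N:7]21`. On the left, N3 carries the positive charge and the methylene end, C2. N7 carries the negative charge and sits next to a carbonyl carbon. The first molecule holds a five-membered ring with that carbonyl group in it. In the alkyne, C9 bears a methyl group and C1 bears a propyl group. I read off the changes. Two bonds form: C2-C9 and N7-C1. C2-N3 drops to a single bond. C9-C1 is drawn triple on the left and double on the right.

The step drawn here, read from left to right, is a 1,3-dipolar cycloaddition of an azomethine imine to an alkyne.

What would the structures lead one to expect? The forecaster reasoned that the charge on N7 would be delocalized into the neighbouring carbonyl. It reasoned that this would blunt the nucleophilicity of N7. The forecaster argued that the alkyne would have no electronic activation from either side. The forecaster concluded that the barrier should not be low. The forecaster expected the step to release energy because two pi bonds would be traded for two sigma bonds. It reasoned that the lost delocalization of the dipole would take back some of that gain.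

I need real numbers now. Energies are given in electronic energy at ωB97M-V/def2-TZVP//B3LYP-D3(BJ)/def2-SVP in the gas phase and a barrier is counted from the separated molecules, unless something else is named. The calculation gives a 10.2 kcal/mol barrier above the separated molecules, in electronic energy at ωB97M-V/def2-TZVP//B3LYP-D3(BJ)/def2-SVP in the gas phase. The blind forecast of 21.0 kcal/mol for the barrier in electronic energy above the separated molecules at ωB97M-V/def2-TZVP//B3LYP-D3(BJ)/def2-SVP in the gas phase proved 10.8 kcal/mol too high.

I keep this one saddle point and change only the kind of energy. Zero-point energy is my first stop. I get an 11.6 kcal/mol barrier above the separated molecules, in electronic energy with zero-point energy at ωB97M-V/def2-TZVP//B3LYP-D3(BJ)/def2-SVP in the gas phase.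

Enthalpy is my second stop. The enthalpy of activation is the enthalpy of the saddle point minus that of the separated molecules, with zero-point and thermal energy counted in. Here I have an 11.0 kcal/mol barrier above the separated molecules, in enthalpy at ωB97M-V/def2-TZVP//B3LYP-D3(BJ)/def2-SVP in the gas phase.

Free energy is my third stop. I write down a 26.1 kcal/mol barrier above the separated molecules, in free energy (harmonic, 1 atm) at ωB97M-V/def2-TZVP//B3LYP-D3(BJ)/def2-SVP in the gas phase. At B3LYP-D3(BJ)/def2-SVP in the gas phase, free energy (harmonic, 1 atm) in place of electronic energy raises the barrier, counted from the separated molecules, by 15.9 kcal/mol.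

Now I change the treatment of the low modes. That leaves a 25.9 kcal/mol barrier above the separated molecules, in free energy (low modes after Grimme, 1 atm) at ωB97M-V/def2-TZVP//B3LYP-D3(BJ)/def2-SVP in the gas phase.

The standard state is my last change. One value is a 24.2 kcal/mol barrier above the separated molecules, in free energy (harmonic, 1 M) at ωB97M-V/def2-TZVP//B3LYP-D3(BJ)/def2-SVP in the gas phase. The other is a 24.0 kcal/mol barrier above the separated molecules, in free energy (low modes after Grimme, 1 M) at ωB97M-V/def2-TZVP//B3LYP-D3(BJ)/def2-SVP in the gas phase.

Where does the step lead? I find a reaction energy that comes to -50.4 kcal/mol between the minima at the two ends of the path, in electronic energy at B3LYP-D3(BJ)/def2-SVP in the gas phase. I also find a reaction energy that comes to -50.9 kcal/mol between the minima at the two ends of the path, in electronic energy at ωB97M-V/def2-TZVP//B3LYP-D3(BJ)/def2-SVP in the gas phase. The step carries a reaction energy that comes to -59.3 kcal/mol between the separate, relaxed molecules of the two sides, in electronic energy at ωB97M-V/def2-TZVP//B3LYP-D3(BJ)/def2-SVP in the gas phase. The blind forecast of -52.0 kcal/mol for the reaction energy in electronic energy between the separate, relaxed molecules of the two sides at ωB97M-V/def2-TZVP//B3LYP-D3(BJ)/def2-SVP in the gas phase proved 7.3 kcal/mol too high.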